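Start where the forecaster started, with nothing but the structures: `C[C:6](C)=[NH:7].CC(C)[CH:3]([OH:4])[CH3:1]>>CC(C)[CH:3]=[O:4].C[C:6](C)([NH2:7])[CH3:1]`. The forecaster thought of a group transfer through a ring of six atoms.

Now read the drawing for yourself. Partner A is `CC(C)[CH:3]([CH3:1])[OH:4]`, which bears C1, C3, O4 and H4, and partner B is `C[C:6](C)=[NH:7]`, which bears C6 and N7. C1 is a methyl carbon bonded to C3, H4 is bonded to O4, and C6 carries a double bond to N7. C3 also carries an isopropyl group, and C6 carries two methyl groups. Two bonds form, C6-C1 and N7-H4, and two break, C1-C3 and H4-O4. In the same step C3-O4 rises to a double bond and C6-N7 drops to a single bond. Follow the atoms round: C1, C3, O4, H4, N7, C6, and back to C1. So a methyl group passes from one carbon to another, and a hydrogen passes from oxygen to nitrogen.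

What would somebody with only this drawing make of that methyl group? The forecaster reasoned that it would be the hard part of the step. The forecaster argued that a hydrogen could bridge two carbons with its spherical orbital. It reasoned that a saturated methyl carbon would have to pass between C3 and C6 with its bonding orbital pointing in two directions at once. It assumed that the groups on C3 and C6 would offer no electronic help, since no conjugation would spread the developing charge. The forecaster concluded that this passage would fix the height of the barrier.

And the hydrogen? The forecaster judged that the shift from oxygen to nitrogen should be the easy part. The forecaster pictured H4 shared between O4 and N7 at the saddle point, so both contacts would be stretched. What would the saddle point look like overall? The forecaster argued that bond making and bond breaking at carbon would be incomplete and balanced there. It concluded that the transition state should be central.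

Keep each of those pictures in mind, and turn to the calculation. The level is M06-2X/def2-TZVP//B3LYP-D3(BJ)/def2-SVP in the gas phase and the energies are given in electronic energy, unless something else is named; a barrier is counted from the complex of the two partners.

How high is the climb? The climb divides by partner, and the 135.3 kcal/mol of electronic energy to distort partner A, the 10.7 kcal/mol of electronic energy to distort partner B and the electronic interaction energy of -92.8 kcal/mol between them add up to the barrier of 53.2 kcal/mol in electronic energy above the separated molecules at B3LYP-D3(BJ)/def2-SVP in the gas phase. The figure to hold on to is a barrier of 73.3 kcal/mol in electronic energy above the complex of the two partners at M06-2X/def2-TZVP//B3LYP-D3(BJ)/def2-SVP in the gas phase. The blind forecast of 55.0 kcal/mol for the barrier in electronic energy above the complex of the two partners at M06-2X/def2-TZVP//B3LYP-D3(BJ)/def2-SVP in the gas phase was 18.3 kcal/mol too low.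

Now look at the hydrogen on its way across. The optimised structures have N7-H4 at 1.02 Å at the product end of the path and N7-H4 at 1.06 Å at the transition state. The forecast of 1.30 Å for N7-H4 was 0.24 Å too long.

What about the bond that this hydrogen is leaving? The computed path runs from H4-O4 at 0.98 Å at the reactant end of the path to H4-O4 at 1.56 Å at the transition state. The forecast of 1.20 Å for H4-O4 was 0.36 Å too short.

Then you come to the carbon framework. The path takes the breaking bond from C1-C3 at 1.53 Å at the reactant end of the path to C1-C3 at 2.27 Å at the transition state. The forming bond stands at C6-C1 at 2.45 Å, and the path ends with C6-C1 at 1.54 Å at the product end of the path.

What do the electrons do, and how far has each bond come? The charges are IAO charges and the bond orders are of Wiberg's kind, in the IAO basis, at B3LYP-D3(BJ)/def2-SVP. Charge passes between the two molecules: partner B has given up 0.24 e of charge at the transition state, and partner A has taken up 0.24 e of charge at the transition state. Take the two bonds to H4: H4-O4 has made 82% of its change in bond order at the transition state, and N7-H4 has made 79% of its change in bond order. Now take the two bonds to C1: C1-C3 has made 59% of its change in bond order, and C6-C1 has made 29% of its change in bond order. So bond breaking at carbon runs ahead of bond making, where the forecaster had expected the two to be balanced. Over all four, the four forming and breaking bonds have made 62% of their change in bond order on average. As to the look of the saddle point, the blind forecast that the transition state would be central does not hold: the saddle point is late.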